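`C[C:8](C)([C:1](C#N)=[CH2:7])[CH2:2][OH:5]`

Bonds first. C7-H5 forms. O5-H5 breaks. C8-C2 breaks. That is the core of the step, and I read it straight off `C[C:8](C)([C:1](C#N)=[CH2:7])[CH2:2][OH:5]>>C[C:8](C)=[C:1](C#N)[CH3:7].[O:5]=[CH2:2]`.

I start from `C[C:8](C)([C:1](C#N)=[CH2:7])[CH2:2][OH:5]`. C8 is the quaternary carbon. It carries two methyl groups, the hydroxymethyl arm through C2, and the alkene carbon C1. C1 holds the cyano group and is doubly bonded to the methylene end C7. H5 sits on O5, at the end of the arm.

Now I follow the electrons around. H5 leaves O5 and lands on C7, which turns into a methyl group. C1-C7 drops to a single bond. C8-C1 rises to a double bond. C2 is cut loose from C8, and C2-O5 rises to a double bond. Two products come out: the tetrasubstituted alkene `CC(C)=C(C)C#N` and formaldehyde, `C=O`.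

I count the atoms involved: C7, H5, O5, C2, C8, C1. At the saddle point these reacting atoms form a ring of six atoms. Three bonds change partners and three change order, all in the same step.

What stays open is the energy. How high is the barrier? How much does that number move when the level is changed while the geometries stay as they were optimised? And what does each level say about the energy of the products against the reactant?

I need a convention before any energy: the level is B3LYP-D3(BJ)/def2-SVP in the gas phase and the energies are given in electronic energy, unless something else is named; a barrier is counted from the minimum at the reactant end of the path.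

Now the barriers, level by level: on the geometries optimised at B3LYP-D3(BJ)/def2-SVP, the saddle point's and those of the minima on both sides, the barrier in electronic energy above the minimum at the reactant end of the path in the gas phase comes to 37.0 kcal/mol at B3LYP-D3(BJ)/def2-SVP, 37.4 kcal/mol at B3LYP/def2-SVP, 44.1 kcal/mol at M06-2X/def2-TZVP and 44.6 kcal/mol at ωB97M-V/def2-TZVP.

Next the reaction energies. At the geometry's own level the calculation gives a reaction energy in electronic energy between the minima at the two ends of the path at B3LYP-D3(BJ)/def2-SVP in the gas phase that comes to 7.7 kcal/mol. The next level in line gives a reaction energy in electronic energy between the minima at the two ends of the path at B3LYP/def2-SVP//B3LYP-D3(BJ)/def2-SVP in the gas phase that comes to 6.4 kcal/mol. Then comes a reaction energy in electronic energy between the minima at the two ends of the path at M06-2X/def2-TZVP//B3LYP-D3(BJ)/def2-SVP in the gas phase that comes to 12.6 kcal/mol. The fourth level gives a reaction energy in electronic energy between the minima at the two ends of the path at ωB97M-V/def2-TZVP//B3LYP-D3(BJ)/def2-SVP in the gas phase that comes to 11.6 kcal/mol.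

Now the shifts of the barrier against the geometry's own level, in the same order. According to the calculation, in electronic energy in the gas phase, the change from B3LYP-D3(BJ)/def2-SVP to B3LYP/def2-SVP//B3LYP-D3(BJ)/def2-SVP moves the barrier, counted from the minimum at the reactant end of the path, by 0.4 kcal/mol, which counts as about the same. Going on, in electronic energy in the gas phase, the change from B3LYP-D3(BJ)/def2-SVP to M06-2X/def2-TZVP//B3LYP-D3(BJ)/def2-SVP raises the barrier, counted from the minimum at the reactant end of the path, by 7.1 kcal/mol. And at the end of the row, in electronic energy in the gas phase, the change from B3LYP-D3(BJ)/def2-SVP to ωB97M-V/def2-TZVP//B3LYP-D3(BJ)/def2-SVP raises the barrier, counted from the minimum at the reactant end of the path, by 7.6 kcal/mol.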